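Which groups sit at the reacting atoms of `C=C(C)[C:6](C[CH2:9][OH:8])=[O:2]>>C=C(C)[CH:6](C[CH:9]=[O:8])[OH:2]`? C6 is the carbonyl carbon of a ketone: it carries O2 as its double-bonded oxygen, an isopropenyl group on one side and a methylene group on the other. That methylene group joins C6 to C9, the carbon of a primary alcohol, which carries the hydroxyl group made of O8 and H8, along with H9 and one further hydrogen. The class of this step gathers steps that start from one molecule, drawn from two public data sets and recomputed alike, in each of which, as here, a carbon-hydrogen bond forms, a hydrogen-oxygen bond forms, a carbon-hydrogen bond breaks, a hydrogen-oxygen bond breaks, a carbon-oxygen single bond becomes a double bond and a carbon-oxygen double bond becomes a single bond. Of a structure only the changing bonds, and which of them have an atom in common, decide on membership; 10 non-hydrogen atoms is the largest member's size.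

Which bonds change, and between which atoms? H9 leaves C9 for C6: the C9-H9 bond breaks and the C6-H9 bond forms. H8 leaves O8 for O2: the O8-H8 bond breaks and the O2-H8 bond forms. C9-O8 rises to a double bond, and C6-O2 drops to a single bond. At the saddle point, C6, O2, H8, O8, C9 and H9 form a ring of six atoms.

What is new in the product? C9 is now an aldehyde carbon, bearing O8 as its carbonyl oxygen and one hydrogen. C6 is now the carbon of a secondary alcohol, bearing the former H9 and the hydroxyl group made of O2 and the former H8.

Both barriers are electronic energies in the gas phase, counted from the minimum at the reactant end of the path, on geometries from B3LYP-D3(BJ)/def2-SVP. This step's barrier is 57.0 kcal/mol at B3LYP-D3(BJ)/def2-SVP and 59.8 kcal/mol at ωB97M-V/def2-TZVP: it moves by +2.8 kcal/mol. The class's own record, 80 steps computed alike: a median move of +3.2 kcal/mol, eight of ten from +1.9 kcal/mol to +5.4 kcal/mol: this step lies inside that span. For a next step computed alike expect the barrier at ωB97M-V/def2-TZVP within 2.2 kcal/mol of its barrier at B3LYP-D3(BJ)/def2-SVP plus the class's median: of the steps counted, eight of ten or more bear that out. If nothing is added, this step's barrier at B3LYP-D3(BJ)/def2-SVP is 2.8 kcal/mol off the one at ωB97M-V/def2-TZVP; adding the median gives 60.2 kcal/mol and leaves 0.4 kcal/mol: within the allowance. This step is itself among the 80 steps counted.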